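`C[S:2]c1ccoc1.Fc1cc(F)cc([C:8](=[O:6])[O:5][OH:9])c1`

On S2 of `C[S:2]c1ccoc1` sit two groups, a methyl group and a furan ring. The furan ring of this sulfide has five atoms, four of them carbon and one of them oxygen. S2 is attached to a ring carbon that has no bond to the ring oxygen; of the two ring carbons next to that carbon, one is bonded to the ring oxygen and the other is bonded to two carbons. S2 bears no hydrogen and no formal charge as drawn. The second reactant, `Fc1cc(F)cc([C:8](=[O:6])[O:5][OH:9])c1`, is a peracid. Its reacting atoms form a chain: C8 is bonded to O5, O5 to O9, and O9 to H9. C8 also bears O6 through a double bond, and its third substituent is a benzene ring. That ring carries two fluorine atoms, and one ring carbon separates each of them from the ring carbon that bears C8.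

The reaction as drawn is `C[S:2]c1ccoc1.Fc1cc(F)cc([C:8](=[O:6])[O:5][OH:9])c1>>C[S@@:2](c1ccoc1)=[O:9].Fc1cc(F)cc([C:8]([OH:6])=[O:5])c1`. As drawn, from left to right, this step is an oxidation of a sulfide or thiophene at sulfur by a peracid.

Two bonds form and two break, and two further bonds change their order. S2-O9 forms, and the sulfur takes up the oxygen atom that stands at the end of the peroxide link. O9-O5 breaks, which severs that link. O9-H9 breaks and H9-O6 forms, so H9 passes from O9 to O6. O5-C8 rises to a double bond, and C8-O6 drops to a single bond. The product `C[S@:2](=[O:9])c1ccoc1` is a sulfoxide: S2 now bears the methyl group, the furan ring and O9, and it is drawn with one definite configuration. The product `[O:5]=[C:8]([OH:6])c1cc(F)cc(F)c1` is a carboxylic acid that keeps the difluorinated benzene ring on C8. In this acid, O6 carries the former H9, and O5 is the doubly bonded oxygen. The two oxygen atoms on C8 have thus exchanged their drawn roles between the peracid and the acid.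

How far a bond has come means the share that it has made of its change in Wiberg bond order between the path's two ends; energies are electronic, at B3LYP-D3(BJ)/def2-SVP, in the gas phase, counted from the complex of the two partners. 12.3 kcal/mol up to the saddle point, -42.1 kcal/mol from end to end of the path. The saddle point has S2-O9 at 2.18 Å (bond order 0.43), H9-O6 at 1.70 Å (bond order 0.12), O9-H9 at 1.00 Å (bond order 0.73) and O9-O5 at 1.80 Å (bond order 0.53). There the four forming and breaking bonds have come 26% of their way on the mean; in its class, 74 steps computed alike, the median is 26% and eight of ten lie between 22% and 32%: this step lies inside that span. Cut in two at their median reaction energy, -41.7 kcal/mol, these steps part so: the more downhill half has its saddle points at a median of 24%, the other half at 28%: in this class the bonds have come less far at the saddle points of the more downhill steps; this step is of the more downhill half. Over 116 classes computed alike the classes' saddle points lie at a median of 27% in the most downhill third of the classes, by their median reaction energies (-107.7 kcal/mol to -31.9 kcal/mol), of 40% in the middle third and of 51% in the third at the uphill end (-6.0 kcal/mol to +37.8 kcal/mol); this step's class, at -41.7 kcal/mol, stands in the first third; for related steps textbooks know this direction, the more downhill the earlier the saddle point, as the Hammond postulate. Within 6 points of the median of this step's class: there lie eight of ten or more of its steps, and so much a next step of the class has to allow for; less far the more downhill that next step is. A basis as small as def2-SVP describes oxidised sulfur poorly. For steps of this kind the more reliable ωB97M-V/def2-TZVP puts the reaction energy about 10 kcal/mol lower than B3LYP-D3(BJ)/def2-SVP does, which would make it about -52 kcal/mol for this step. At ωB97M-V/def2-TZVP the median reaction energy for this step's class would be about -52 kcal/mol in place of -41.7 kcal/mol.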